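Look first at what is drawn on the board. The azide `CC(C)[N:5]=[N+:7]=[N-:6]` has an isopropyl group on N5, then the central N7, then a bare terminal nitrogen, N6. The alkyne `C[C:9]#[C:1]Br` has a bromine on C1 and a methyl group on C9. What has to happen? N5 and N6 must each bond to one alkyne carbon, and a ring of five atoms closes.

Where is the fork, then? It lies in which carbon meets which nitrogen. On the bromo-bearing carbon at substituted nitrogen path, N5-C1 forms and N6-C9 forms, and you arrive at `C[c:9]1[n:6][n:7][n:5](C(C)C)[c:1]1Br`, with the bromine on the ring carbon bonded to N5. On the bromo-bearing carbon at terminal nitrogen path, N5-C9 forms and N6-C1 forms, and you arrive at `C[c:9]1[c:1](Br)[n:6][n:7][n:5]1C(C)C`, with the methyl group on the ring carbon bonded to N5 and the bromine on the ring carbon bonded to N6.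

What would you say from the structures alone? The forecaster mistakenly reasoned that N6 would carry the larger share of the dipole's nucleophilic character and that N5 would be the electrophilic end; in an azide the substituted nitrogen, N5, is the nucleophilic end and the terminal N6 is the electrophilic one. The forecaster thought that bromine would polarize the triple bond and that C9 would be the site a nucleophile would prefer. On the forecaster's premises, matching the ends should pair N6 with C9 and N5 with C1. Bromine next to the nitrogen with the isopropyl group should count against that pairing. The forecaster judged that the electronic matching would outweigh that cost. The forecaster expected that the bromo-bearing carbon at substituted nitrogen path would have the lower barrier, and it guessed a size for the gap as well.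

Unless something else is named, an energy here is an electronic energy at ωB97M-V/def2-TZVP on geometries from B3LYP-D3(BJ)/def2-SVP in the gas phase, and a barrier is counted from the separated molecules. The blind forecast that the bromo-bearing carbon at substituted nitrogen path would have the lower barrier holds: the barrier in electronic energy above the separated molecules at ωB97M-V/def2-TZVP//B3LYP-D3(BJ)/def2-SVP in the gas phase on the bromo-bearing carbon at substituted nitrogen path, 20.0 kcal/mol, is lower than that on the bromo-bearing carbon at terminal nitrogen path, 21.1 kcal/mol. Now the size of the gap. The blind forecast of 1.5 kcal/mol for the gap by which the bromo-bearing carbon at substituted nitrogen path would lie below the other, both barriers taken in electronic energy above the separated molecules at ωB97M-V/def2-TZVP//B3LYP-D3(BJ)/def2-SVP in the gas phase, came out 0.4 kcal/mol too large, which counts as a hit.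

Let us walk along each path to its transition state. The charges are IAO charges and the bond orders are of Wiberg's kind, in the IAO basis, at B3LYP-D3(BJ)/def2-SVP. Start where N5 meets C1. N5-C1 has made 22% of its change in bond order at the transition state of the bromo-bearing carbon at substituted nitrogen path, and N6-C9 has made 19% of its change in bond order. At the transition state of the bromo-bearing carbon at substituted nitrogen path, N5-C1 and N6-C9 are about equally far along. Turn to the other path, where N5 meets C9 and N6 meets C1. N5-C9 has made 20% of its change in bond order at the transition state of the bromo-bearing carbon at terminal nitrogen path, and N6-C1 has made 20% of its change in bond order. At the transition state of the bromo-bearing carbon at terminal nitrogen path, N5-C9 and N6-C1 are about equally far along. Where on the way to the products do these saddle points stand? The transition state is early in both paths.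

Put the two paths side by side now. The barrier in electronic energy above the separated molecules at ωB97M-V/def2-TZVP//B3LYP-D3(BJ)/def2-SVP in the gas phase of the bromo-bearing carbon at substituted nitrogen path lies 1.1 kcal/mol below that of the bromo-bearing carbon at terminal nitrogen path. In this comparison, the bromo-bearing carbon at substituted nitrogen path is favoured over the bromo-bearing carbon at terminal nitrogen path, of the paths computed.

What do the four reacting atoms carry at each saddle point? The azide ends hold -0.19 e on N5 at the transition state of the bromo-bearing carbon at substituted nitrogen path and -0.17 e on N6. The alkyne carbons hold -0.19 e on C1 and -0.05 e on C9. Across on the other path, the azide ends hold -0.21 e on N5 at the transition state of the bromo-bearing carbon at terminal nitrogen path and -0.15 e on N6. Its alkyne carbons hold -0.02 e on C9 and -0.22 e on C1.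

And what about the two products? The reaction energy in electronic energy between the separate, relaxed molecules of the two sides at ωB97M-V/def2-TZVP//B3LYP-D3(BJ)/def2-SVP in the gas phase on the bromo-bearing carbon at substituted nitrogen path, -77.0 kcal/mol, is higher than that on the bromo-bearing carbon at terminal nitrogen path, -78.1 kcal/mol.

Last, what do you see at the level used for the geometries? The barrier in electronic energy above the separated molecules at B3LYP-D3(BJ)/def2-SVP in the gas phase on the bromo-bearing carbon at substituted nitrogen path, 14.4 kcal/mol, is lower than that on the bromo-bearing carbon at terminal nitrogen path, 16.0 kcal/mol.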